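`C[CH2:6][OH:3].C/[N:8]=[CH:4]/c1cccnc1>>C[CH:6]=[O:3].C[NH:8][CH2:4]c1cccnc1`

`C[CH2:6][OH:3].C/[N:8]=[CH:4]/c1ccc(F)cc1>>C[CH:6]=[O:3].C[NH:8][CH2:4]c1ccc(F)cc1`

The pair shown is made of two reactions of a single class: from left to right as drawn, an uncatalysed transfer of two hydrogens from an alcohol to an imine each time.

Both reactions start from the same alcohol, `C[CH2:6][OH:3]`, and end in the same aldehyde, `C[CH:6]=[O:3]`, and the same named atoms take part in both. Beside the alcohol, the left-hand side of the 3-pyridyl member holds the imine `C/[N:8]=[CH:4]/c1cccnc1`, and that of the 4-fluorophenyl member holds the imine `C/[N:8]=[CH:4]/c1ccc(F)cc1`; in each, C4 is double-bonded to N8, and N8 carries a methyl group. Beside the aldehyde, the right-hand side of the 3-pyridyl member holds the amine `C[NH:8][CH2:4]c1cccnc1`, and that of the 4-fluorophenyl member holds the amine `C[NH:8][CH2:4]c1ccc(F)cc1`. In both members the right-hand side has H6-C4 and H3-N8, which the left-hand side lacks, and H6-C6 and O3-H3 are gone. C6-O3 rises to a double bond, and C4-N8 drops to a single bond. The one group that is changed is the ring on C4: a 3-pyridyl group in one member, a 4-fluorophenyl group in the other. On both sides of each reaction that group is bonded directly to C4, an atom whose bonds change, and N8 lies one atom beyond it. C6 and O3 stand in the other molecule on both sides. The ring nitrogen of the 3-pyridyl group stands meta to the bond to C4, and the fluorine of the 4-fluorophenyl group stands para to it.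

Right-hand side less left-hand side, taken between the separate, relaxed molecules of the two sides: that is either member's reaction energy; gas phase and electronic energy are common to the four reaction energies; reaction energies are ranked with their signs, the more negative being the lower, and not ranked at 1.0 kcal/mol or less apart; the structures of reactants and products were optimised once, at B3LYP-D3(BJ)/def2-SVP, and both levels use them.

For the reaction energy at B3LYP/def2-SVP the calculation returns -2.1 kcal/mol for the 3-pyridyl member and -1.0 kcal/mol for the 4-fluorophenyl member: the 3-pyridyl member is lower in reaction energy by 1.1 kcal/mol.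

At B3LYP-D3(BJ)/def2-SVP the 3-pyridyl member shows a reaction energy of -2.7 kcal/mol, the 4-fluorophenyl member one of -2.2 kcal/mol; neither is named as the lower, since 0.5 kcal/mol is too close to call.

Subtracting the 3-pyridyl member's reaction energy from the 4-fluorophenyl member's gives the energy of a formal exchange: the 4-fluorophenyl member's reaction forwards, the 3-pyridyl member's backwards.

Putting B3LYP-D3(BJ)/def2-SVP in place of B3LYP/def2-SVP shifts the 3-pyridyl member's reaction energy by -0.6 kcal/mol and the 4-fluorophenyl member's by -1.2 kcal/mol; the difference reads +1.1 kcal/mol at B3LYP/def2-SVP and +0.5 kcal/mol at B3LYP-D3(BJ)/def2-SVP and so changes by 0.6 kcal/mol.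

Within the class (166 counted pairs from 154 reactions), the median sizes are 0.5 kcal/mol for the shift of a reaction energy and 0.2 kcal/mol for the change of a difference; in eight pairs out of ten the change stays at 0.6 kcal/mol or less; a lower member is named at B3LYP/def2-SVP in 115 pairs; at B3LYP-D3(BJ)/def2-SVP that member stays lower in 107, gives way in none, and the call is too close in 8; this pair was itself counted.

For a pair of the class that was not counted, no correction is applied: the difference at B3LYP/def2-SVP is taken over at B3LYP-D3(BJ)/def2-SVP, and eight times out of ten that misses by 0.6 kcal/mol or less; of the 115 ranked pairs the ranking survives in 107; single reaction energies are shifted at least twice as much, 0.5 kcal/mol against 0.2 kcal/mol in the median; what is measured is the change of level, not the error of either level.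

This pair's own difference changes by 0.6 kcal/mol between the two settings, within the rule's 0.6 kcal/mol; and a ranking is possible at B3LYP/def2-SVP (the 3-pyridyl member lower) but not at B3LYP-D3(BJ)/def2-SVP.

How often such an estimate holds was counted on some computed cases of the class; for further cases it may hold less often.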